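Two reactions are drawn: the dimethoxymethyl member as `COC(OC)[C@@H:3]1[CH2:1][C@@H:4]2[CH:11]=[CH:7][C@H:8]1[CH:5]=[CH:6]2>>COC(OC)[CH:3]=[CH2:1].[cH:4]1[cH:11][cH:7][cH:8][cH:5][cH:6]1`, and the cyanomethyl member as `N#CC[C@@H:3]1[CH2:1][C@H:4]2[CH:11]=[CH:7][C@@H:8]1[CH:5]=[CH:6]2>>N#CC[CH:3]=[CH2:1].[cH:4]1[cH:11][cH:7][cH:8][cH:5][cH:6]1`.

The pair shown is made of two reactions of a single class: each time, from left to right as drawn, a retro-Diels-Alder loss of an alkene from a bicyclooctadiene to an arene.

In both reactions the left-hand side is a single bicyclic molecule in which the bridgehead atoms C4 and C8 are linked through C1 and C3, through C11 and C7, and through C6 and C5, with double bonds at C11-C7 and C5-C6. In both, the right-hand side holds two molecules: benzene, `[cH:4]1[cH:11][cH:7][cH:8][cH:5][cH:6]1`, whose ring is made of C4, C11, C7, C8, C5 and C6, and an alkene with its double bond between C3 and C1, which is `[CH2:1]=[CH:3]C(OC)OC` in the dimethoxymethyl member and `[CH2:1]=[CH:3]CC#N` in the cyanomethyl member. Two bonds are gone on the right: C4-C1 and C8-C3 break. C3-C1 rises to a double bond. C4-C11, C4-C6, C7-C8 and C8-C5 gain double-bond character, and C11-C7 and C5-C6, drawn double on the left, are bonds of the benzene ring on the right. The one group changed is the substituent on C3: dimethoxymethyl in the dimethoxymethyl member, cyanomethyl in the cyanomethyl member. On each side it sits directly on an atom whose bonds change: on the left on C3, which is bonded to C8 and C1, and on the right on C3 of the double bond C3-C1, in the molecule apart from the benzene ring.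

Neither the kind of energy nor the medium changes: each number is an electronic reaction energy in the gas phase; the structures of reactants and products were optimised once, at B3LYP-D3(BJ)/def2-SVP, and both levels use them; lower means further towards the negative; at 1.0 kcal/mol or less apart, two reaction energies are too close to call; one definition serves both members: right-hand side less left-hand side, taken between the separate, relaxed molecules of the two sides.

The dimethoxymethyl member has a reaction energy of -11.4 kcal/mol at B3LYP/def2-SVP, the cyanomethyl member one of -12.8 kcal/mol, so that the cyanomethyl member lies 1.4 kcal/mol lower.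

Taken at B3LYP-D3(BJ)/def2-SVP, the reaction energy is -1.6 kcal/mol in the dimethoxymethyl member's case and -3.9 kcal/mol in the cyanomethyl member's; the two differ by 2.3 kcal/mol, with the cyanomethyl member the lower.

On paper, the cyanomethyl member's reaction forwards and the dimethoxymethyl member's backwards add up to an exchange, whose energy is the cyanomethyl member's reaction energy less the dimethoxymethyl member's.

On going from B3LYP/def2-SVP to B3LYP-D3(BJ)/def2-SVP the reaction energy of the dimethoxymethyl member shifts by +9.8 kcal/mol, the one of the cyanomethyl member by +8.9 kcal/mol; the difference between the two changes by 0.9 kcal/mol, from -1.4 kcal/mol to -2.3 kcal/mol.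

From 110 reactions of this class 130 pairs were formed and counted: signs aside, the median is 8.3 kcal/mol for a reaction energy's shift and 0.2 kcal/mol for a difference's change, and 1.0 kcal/mol bounds the change in eight pairs out of ten; for the 65 pairs that can be ranked at B3LYP/def2-SVP, the ranking at B3LYP-D3(BJ)/def2-SVP is the same in 61, reversed in none and too close to call in 4; the pairs counted for the class include this pair.

If a further pair from the class is to be judged, take the difference as it stands at B3LYP/def2-SVP and use that value at B3LYP-D3(BJ)/def2-SVP: eight pairs out of ten stay within 1.0 kcal/mol; the lower member stays the lower in 61 of 65 pairs that can be ranked; one reaction energy alone shifts by 8.3 kcal/mol in the median, at least double the 0.2 kcal/mol of a difference; the accuracy of either level is not what these counts test.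

The rule, applied to this pair, misses by 0.9 kcal/mol, within the 1.0 kcal/mol allowed; the ranking is the same both times: the cyanomethyl member lies lower at B3LYP/def2-SVP and at B3LYP-D3(BJ)/def2-SVP.

How often such an estimate holds was counted on some computed cases of the class; for further cases it may hold less often.

On the same geometries the more reliable ωB97M-V/def2-TZVP gives reaction energies of +2.2 kcal/mol for the dimethoxymethyl member and +0.6 kcal/mol for the cyanomethyl member. Whether the step for the dimethoxymethyl member is uphill or downhill therefore depends on the level.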